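Which bonds have to be made and broken in this step, `C[CH2:4][C@H:6]1C[C@H:2]1[CH2:5]O>>C/[CH:4]=[CH:6]/C/[CH:2]=[CH:5]\O.[H][H]`? Its class: steps of two public data sets, computed anew, in which bonds between the same elements form, break and change their order in the same pattern.

One bond forms: H4-H5, joining a hydrogen from C4 to a hydrogen from C5. Three bonds break: C4-H4, C5-H5 and the ring bond C6-C2. Two other bonds change their order: C4-C6 rises to a double bond, and C2-C5 rises to a double bond.

What is the reactant? It is a cyclopropane, a three-membered ring of carbon atoms, with a substituent on each of two neighbouring ring carbons. Its third ring carbon is an unsubstituted methylene.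

What sits at each reacting atom? C6 is a ring carbon with one hydrogen, and it carries the ethyl group, whose methylene carbon is C4. C4 bears H4, a second hydrogen and the terminal methyl group. C2 is a ring carbon with one hydrogen, and it carries the hydroxymethyl group, whose carbon is C5. C5 bears the hydroxyl group, H5 and a second hydrogen.

What shape do the reacting atoms take at the saddle point? They form a ring of six atoms, running through H4, H5, C5, C2, C6 and C4.

What is new in the products? H4 and H5 leave as a molecule of hydrogen. The other product is an open-chain enol: C5 now bears the hydroxyl group and one hydrogen, C2 and C6 one hydrogen each, and C4 the methyl group and one hydrogen. The former third ring carbon links C2 and C6 as a methylene. As drawn, the methyl group and this methylene stand trans across C4-C6, and the hydroxyl group and this methylene stand cis across C2-C5.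

Gas phase, electronic energies, barriers from the minimum at the reactant end of the path; the geometries come from B3LYP-D3(BJ)/def2-SVP. Between M06-2X/def2-TZVP and ωB97M-V/def2-TZVP this step's barrier moves by -0.7 kcal/mol: from 72.8 kcal/mol to 72.1 kcal/mol. Eight of ten of the 35 steps of its class computed alike show a move between -0.7 kcal/mol and +2.0 kcal/mol, with a median of +1.0 kcal/mol: this step lies at the lower edge of that span. Add the class's median to a barrier at M06-2X/def2-TZVP: in eight of ten or more of these steps the sum lay within 1.7 kcal/mol of the barrier at ωB97M-V/def2-TZVP; on a next step of the class allow for as much. This step's own sum, 73.8 kcal/mol, misses its barrier at ωB97M-V/def2-TZVP by 1.7 kcal/mol: within the allowance; with nothing added the two barriers lie 0.7 kcal/mol apart; this step is itself among the 35 steps counted.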